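Notes to self on this ring closure. Start with the drawn reactant, `C=[C:4]=[CH:5]C/[C:9](N)=[CH:2]/O`. C9 carries the amino group and C2 carries the hydroxyl group, and these two carbons share a double bond. C4 is the middle carbon of the allene, with a terminal methylene on one side and C5 on the other. One methylene carbon links C5 to C9, so the two reacting units belong to a single chain.

The product is `C=[C:4]1[CH:5]2C[C:9]2(N)[CH:2]1O`. Two new bonds are needed. C2-C4 forms and C9-C5 forms. C9-C2 drops to a single bond, and C5-C4 drops to a single bond. The four labelled carbons then make a four-membered ring. The linking methylene, C5 and C9 make a three-membered ring fused to it. The outer allene double bond stays, as a methylene group hanging off C4.

Now the expectation from the structures alone. The forecaster reasoned that C2 should be the nucleophilic end of the alkene, since it is the carbon beta to nitrogen. The forecaster judged that C4 should be the site of the allene that takes the attack, since that would leave a delocalized allyl-type fragment. It therefore expected C2-C4 to be built ahead of C9-C5, with C9 expected to close onto C5 afterwards. The forecaster pictured one saddle point with two separated bonding events, and it expected no stop between them. On the cost, the forecaster argued that a thermal four-ring closure should be expensive, and it thought that the fused small rings of the product would add to the price. The forecaster thought that the two heteroatom groups and the tether would take something off again. The forecaster assumed that the saddle point would be governed by C2-C4, and it expected that point to sit centrally on the overall coordinate.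

Conventions for everything below: energies are given in electronic energy at B3LYP-D3(BJ)/def2-SVP in the gas phase, unless something else is named, and a barrier is counted from the minimum at the reactant end of the path. Also, bond orders are Wiberg bond orders in the IAO basis and charges are IAO charges.

Walk the path from the reactant end. What to look at where the stretch opens is the two carbon-carbon gaps and the energy already on the books: at 1% of the stretch of the path in which the bonds change the electronic energy at B3LYP-D3(BJ)/def2-SVP in the gas phase is 17.3 kcal/mol above the minimum at the reactant end of the path, with C9-C5 at 2.36 Å (bond order 0.01), C2-C4 at 2.40 Å (0.09).

Next thing to check is where the top of the path lies, and the calculation says that the transition state comes at 22% of the stretch of the path in which the bonds change. For its height the calculation gives a barrier in electronic energy above the minimum at the reactant end of the path at B3LYP-D3(BJ)/def2-SVP in the gas phase that comes to 26.5 kcal/mol. Single points on the same geometries give a barrier in electronic energy above the minimum at the reactant end of the path at ωB97M-V/def2-TZVP//B3LYP-D3(BJ)/def2-SVP in the gas phase that comes to 31.1 kcal/mol. On the height: the blind forecast of 38.0 kcal/mol for the barrier in electronic energy above the minimum at the reactant end of the path at B3LYP-D3(BJ)/def2-SVP in the gas phase was 11.5 kcal/mol too high. On the location of the top: the blind forecast that the transition state would be central does not hold: judged by how far the bond changes have come, the transition state is early.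

Then look just past the top, again at both gaps side by side: at 25% of the stretch of the path in which the bonds change the electronic energy at B3LYP-D3(BJ)/def2-SVP in the gas phase is 26.3 kcal/mol above the minimum at the reactant end of the path, with C9-C5 at 2.28 Å (bond order 0.10), C2-C4 at 1.89 Å (0.54).

How do the two new bonds compare over the whole stretch? The calculation finds that C2-C4 is half changed at 23% of the stretch of the path in which the bonds change, while C9-C5 is half changed at 74% of that stretch. On the sequence: the blind forecast that C2-C4 would change before C9-C5 along the path holds: along the path C9-C5 lags behind C2-C4. On the form of the path: the forecast that the path would run in two stages holds: the path runs in two stages through a single transition state, with no minimum between them.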